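`COC[N:3]=[N+:2]=[N-:4].C[C:5]#[C:7]C(F)F`

I start with the ring of five atoms where the bonds change: N3, N2, N4, C7 and C5. I write the step out in full: `COC[N:3]=[N+:2]=[N-:4].C[C:5]#[C:7]C(F)F>>COC[n:3]1[n:2][n:4][c:7](C(F)F)[c:5]1C`. The step drawn here, read from left to right, is a 1,3-dipolar cycloaddition of an azide to an alkyne. Partner A is `COC[N:3]=[N+:2]=[N-:4]`, which bears N2, N3 and N4, and partner B is `C[C:5]#[C:7]C(F)F`, which bears C5 and C7.

Now I read the drawing, atom by atom. N3 carries the methoxymethyl group, tied on through its methylene carbon. N2 is the middle nitrogen and bears the formal positive charge. N4 is the terminal nitrogen, bears the formal negative charge and has no substituent. C5 and C7 are joined by a triple bond. C5 carries a methyl group. C7 carries the difluoromethyl group.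

Next, the bonds. Two bonds form: N3-C5 and N4-C7. No bond breaks. N3-N2, N2-N4 and C5-C7 all remain as links of the new ring. So the substituted nitrogen goes to the methyl-bearing carbon, and the terminal nitrogen goes to the carbon with the difluoromethyl group. In the ring on the right, the formal charges are gone.

That leaves me with open questions. How long are the new bonds at the saddle point? Has one come further than the other? Does the path run in a single stretch, or does it pause at an intermediate? Which partner gives electrons? How high is the climb? I take them one at a time.

Geometry comes first. The saddle point has 2.22 Å for N3-C5 and 2.16 Å for N4-C7 at the transition state. For scale, I set beside them N3-C5 at 1.37 Å at the product end of the path and N4-C7 at 1.36 Å.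

Length is one measure of progress. Bond order is the other. By bond order is meant the Wiberg bond order in the IAO basis, by charge the IAO charge, at B3LYP-D3(BJ)/def2-SVP. The bond order of N3-C5 at the transition state, 0.26, and that of N4-C7, 0.29, are about the same. N3-C5 has covered 21% of the way to its product bond order at the transition state, and N4-C7 has covered 22% of the way to its product bond order. N4-C7 and N3-C5 are about equally far along at the transition state. The saddle point also holds an N3-N2 bond order of 1.44 at the transition state, an N2-N4 bond order of 2.15 and a C5-C7 bond order of 2.46.

Where does this point lie between the two ends? This is an early transition state. Is there an intermediate on the way? Along the path the bonds change in one stage.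

Now the electrons. I compare the frontier orbitals across the two pairings. The gap from the HOMO of partner A to the LUMO of partner B at B3LYP-D3(BJ)/def2-SVP, 7.6 eV, is larger than the gap from the HOMO of partner B to the LUMO of partner A at B3LYP-D3(BJ)/def2-SVP, 7.0 eV. Then I count charge on each partner, and I find a net charge of 0.01 e on partner A at the transition state and a net charge of -0.01 e on partner B at the transition state.

Last, the energies. Unless something else is named, an energy here is a free energy (low modes after Grimme, 1 atm) at ωB97M-V/def2-TZVP on geometries from B3LYP-D3(BJ)/def2-SVP in the gas phase, and a barrier is counted from the complex of the two partners. For this step the calculation gives a 25.1 kcal/mol barrier in free energy (low modes after Grimme, 1 atm) above the complex of the two partners at ωB97M-V/def2-TZVP//B3LYP-D3(BJ)/def2-SVP in the gas phase. Where does the step end? It ends with a reaction energy of -63.8 kcal/mol in free energy (low modes after Grimme, 1 atm) between the minima at the two ends of the path at ωB97M-V/def2-TZVP//B3LYP-D3(BJ)/def2-SVP in the gas phase.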